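Notes to self on `CCC(=O)N=O`, labelled `O=[C:6]([N:3]=[O:7])[CH2:2][CH3:1]`. Start with what sits where. C6 is a carbonyl carbon: it carries its own oxygen, the nitroso nitrogen N3, and the methylene C2. N3 is doubly bonded to O7. C2 is joined to the methyl carbon C1, and H1 is one of the hydrogens on C1. Counting H1, C1, C2, C6, N3, O7 gives six atoms, and those are the reacting atoms that make up the ring of the transition state.

The products are ethene, `[CH2:1]=[CH2:2]`, and `O=[C:6]=[N:3][OH:7]`. Reading the two sides against each other: O7-H1 forms, C1-H1 breaks, C2-C6 breaks. C2-C1 rises to a double bond, C6-N3 rises to a double bond, and N3-O7 drops to a single bond. Whole reaction for reference: `O=[C:6]([N:3]=[O:7])[CH2:2][CH3:1]>>[CH2:1]=[CH2:2].O=[C:6]=[N:3][OH:7]`.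

What would one expect from the structures alone? The forecaster reasoned that the nitroso oxygen should take up a hydrogen readily, since it thought the nitrogen-oxygen double bond weak and polarized. It reasoned that the carbonyl next to N3 would let the density building up on nitrogen pass into the new carbon-nitrogen double bond. The forecaster expected the fragmentation to release energy as well, and it concluded that the barrier should be moderate. On sequence, the forecaster argued that the hydrogen transfer would run ahead, so that C1-H1 should change earlier than C2-C6. It pictured C2-C6 as a full single bond that would stretch only once H1 was largely on O7. For the position, the forecaster judged that the transition state should be central. The forecaster held that one cyclic saddle point with no intermediate would mean a single stage.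

Now along the path. Conventions, once: unless something else is named, an energy here is an electronic energy at B3LYP-D3(BJ)/def2-SVP in the gas phase, and a barrier is counted from the minimum at the reactant end of the path; and bond orders are Wiberg bond orders in the IAO basis and charges are IAO charges.

Start of the stretch, looking at how close O7 stands to H1 and at the two bonds that are to break: at 1% of the stretch of the path in which the bonds change the electronic energy at B3LYP-D3(BJ)/def2-SVP in the gas phase is 14.9 kcal/mol above the minimum at the reactant end of the path, with O7-H1 at 1.85 Å (bond order 0.04), C1-H1 at 1.09 Å (0.92), C2-C6 at 1.59 Å (0.91).

Next thing to look at is the top of the profile, with the same three bonds. There, at 49% of that stretch the energy is 36.8 kcal/mol, with O7-H1 at 1.35 Å (bond order 0.32), C1-H1 at 1.24 Å (0.57), C2-C6 at 2.07 Å (0.35). The forecaster's picture of C2-C6 stretching only once H1 was largely on O7 does not hold. As for where the saddle sits, the transition state comes at 49% of the stretch of the path in which the bonds change. On the position: the blind forecast that the transition state would be central holds: judged by how far the bond changes have come, the transition state is central.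

How far along is each bond at that point? For the carbon-carbon bond against the hydrogen's old bond, C2-C6 is further along than C1-H1 at the transition state. For the two bonds to H1, C1-H1 and O7-H1 are about equally far along at the transition state. On the sequence along the whole path: the blind forecast that C1-H1 would change before C2-C6 along the path has the numbers leaning against it: they put C2-C6 ahead, though not by enough on every measure for a firm call.

On the number of stages: the forecast that the path would run in one stage holds: the path runs in one stage.

Now the height. For the climb the calculation gives a 36.8 kcal/mol barrier in electronic energy above the minimum at the reactant end of the path at B3LYP-D3(BJ)/def2-SVP in the gas phase. Beside it, on the same geometries, the calculation gives a 48.1 kcal/mol barrier in electronic energy above the minimum at the reactant end of the path at ωB97M-V/def2-TZVP//B3LYP-D3(BJ)/def2-SVP in the gas phase. On the height: the blind forecast of 32.0 kcal/mol for the barrier in electronic energy above the minimum at the reactant end of the path at B3LYP-D3(BJ)/def2-SVP in the gas phase came out 4.8 kcal/mol too low.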